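Which bonds have to be made and which have to go in `FC(F)(F)/[CH:3]=[CH:4]/[CH:5]=[CH2:7].N#C[C:1]#[C:6]C#N>>N#C[C:1]1=[C:6](C#N)[C@H:3](C(F)(F)F)[CH:4]=[CH:5][CH2:7]1`, and what separates the two sides of this step?

The step drawn here, read from left to right, is a Diels-Alder reaction with an alkyne as the dienophile.

Two bonds have to be made: C7-C1 and C3-C6. No bond breaks outright. The left side holds two molecules. The first, `[CH2:7]=[CH:5]/[CH:4]=[CH:3]/C(F)(F)F`, is a diene whose double bonds lie at C7-C5 and C4-C3; C7 is a methylene end, and C3 carries a trifluoromethyl group and one hydrogen. The second, `N#C[C:1]#[C:6]C#N`, is the alkyne, with its triple bond at C1-C6 and one cyano group on each of C1 and C6. The right side holds one molecule, `N#C[C:1]1=[C:6](C#N)[C@H:3](C(F)(F)F)[CH:4]=[CH:5][CH2:7]1`, with a ring of six carbons: C1, C6, C3, C4, C5 and C7. C7-C5 drops to a single bond, and so does C4-C3, while C5-C4 rises to a double bond. C1-C6, a triple bond on the left, is a double bond on the right. The drawn product has C3 as a stereocentre, with its configuration given in the structure.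

Each reaction energy is the difference between the separate, relaxed molecules of the two sides: what the product side has, less what the reactant side has; throughout this class two molecules become one; geometries, harmonic frequencies and energies are all computed at B3LYP-D3(BJ)/def2-SVP in the gas phase. The electronic reaction energy of this step, -64.4 kcal/mol, becomes -60.1 kcal/mol with zero-point energy: the correction amounts to +4.3 kcal/mol. The correction is a change in zero-point energy, the energy that every vibration keeps even at absolute zero: two molecules end as one, so free motion has turned into further vibrations, and the product side holds more zero-point energy. Across all classes, over 22,029 computed steps in which two molecules become one (none larger than 28 non-hydrogen atoms), +4.5 kcal/mol is the median correction, and from +3.4 kcal/mol to +5.6 kcal/mol lie four in five; a step of an unknown class can go by this: add 4.5 kcal/mol to its electronic reaction energy, give or take 1.1 kcal/mol. That margin comes from the classes counted, most of them cycloadditions, and holds less often outside them. +4.5 kcal/mol is the median correction of 121 counted steps of this one class; four in five of them lie from +3.7 kcal/mol to +5.2 kcal/mol; this step lies inside that range. The finer rule puts the reaction energy with zero-point energy of a further step of the class at its electronic reaction energy plus 4.5 kcal/mol, margin 0.8 kcal/mol, as far as that range reaches from the median; neither margin says how accurate a reaction energy is at this level: each measures the spread of the correction. On this step, by the count of molecules alone, -64.4 kcal/mol plus 4.5 kcal/mol gives -59.9 kcal/mol, 0.2 kcal/mol from the computed -60.1 kcal/mol: inside the count's margin of 1.1 kcal/mol. Worked with the class's median, -64.4 kcal/mol plus 4.5 kcal/mol comes to -59.9 kcal/mol, 0.2 kcal/mol from the computed -60.1 kcal/mol, inside the class's margin of 0.8 kcal/mol; here the two rules come equally near.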